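The reaction as drawn is `C[c:9]1[n:4][n:8](Cc2ccccc2)[c:1](=O)[o:6]1>>C[C:9]#[N+:4][N-:8]Cc1ccccc1.O=[C:1]=[O:6]`.

The step drawn here, read from left to right, is a loss of carbon dioxide from a 1,3,4-oxadiazol-2(3H)-one to a nitrile imine.

A methyl group sits on C9, and a benzyl group, attached through its methylene carbon, sits on N8. C1, next to N8, carries an exocyclic oxygen as a carbonyl group. The reactant is a five-membered ring of C9, N4, N8, C1 and O6, in which N4 bears no substituent and O6 bridges C1 and C9. As drawn, it carries no formal charges. Two ring bonds break: C9-O6, which joins the methyl-bearing carbon to the ring oxygen, and N8-C1, which joins the benzyl-bearing nitrogen to the carbonyl carbon. The bond between C1 and O6 lies between these two in the ring. C1, O6 and the exocyclic oxygen make up carbon dioxide, and there C1-O6 rises to a double bond. C9, N4 and N8 make up the open chain of the nitrile imine, in which C9-N4 is drawn as a triple bond. In that chain N4 carries a formal positive charge and N8 a formal negative charge.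

One level serves throughout, B3LYP-D3(BJ)/def2-SVP, and the energies are electronic; as its zero a barrier has the reactant at its lowest located minimum; a solvent model enters by single points alone, on the geometries optimised in the gas phase. For this step a barrier of 47.7 kcal/mol in a conductor-like polarizable continuum model of acetonitrile stands beside one of 48.2 kcal/mol in the SMD (solvation model based on density) continuum model of acetonitrile; that makes a shift of +0.5 kcal/mol. Across the 111 steps counted in this class, the median of the shifts is +0.5 kcal/mol, and +0.2 kcal/mol to +0.8 kcal/mol is the span of eight in ten; this step, itself counted, lies within that span. Turning to a further step of this class, to get the barrier in the SMD model of acetonitrile, add 0.5 kcal/mol to the one in the conductor-like model of acetonitrile, the margin being 0.3 kcal/mol, the farthest that the span runs from its median; the margin takes up the spread of the shift: how near a continuum model comes to a real solvent is another matter; more than half of the median shift is margin here (0.3 kcal/mol of 0.5 kcal/mol): the direction carries to a further step, the size much less so. For the step at hand, 47.7 kcal/mol plus 0.5 kcal/mol gives 48.2 kcal/mol, the very value computed in the SMD model of acetonitrile, to the tenth; the barrier in the conductor-like model of acetonitrile, left as it is, lies 0.5 kcal/mol from the value computed in the SMD model of acetonitrile.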